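`C=[C:4](C)[N:6](OC)[CH2:3][NH2:8]`

Three groups sit on N6 in the reaction `C=[C:4](C)[N:6](OC)[CH2:3][NH2:8]>>C=[C:4](C)[NH2:8].CO[N:6]=[CH2:3]`: a methoxy group, an alkenyl group attached through C4 and an aminomethyl group attached through C3. This step is classed by the bonds that change in it: a carbon-nitrogen bond forms, two carbon-nitrogen bonds break and a carbon-nitrogen single bond becomes a double bond; the other members are steps that start from one molecule, taken from a public data set and computed anew, that share this pattern. Membership goes by the changing bonds and by which of them share an atom, not by what else the molecule bears; the largest member has 10 non-hydrogen atoms.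

The reactant `C=[C:4](C)[N:6](OC)[CH2:3][NH2:8]` is one neutral open-chain molecule, and its reacting atoms lie along the chain N8, C3, N6, C4. C4 carries a methyl group and a double bond to a terminal methylene carbon. C3 is a methylene carbon between the two nitrogens N6 and N8. N8 is a primary amino nitrogen with two hydrogens. The oxygen of the methoxy group stands directly on N6, which is bonded to one oxygen and two carbons and bears no hydrogen. The new C4-N8 bond joins the two ends of that chain. N6-C4 breaks and C3-N8 breaks, and the one molecule comes apart into two. C3-N6 rises to a double bond. At the saddle point the reacting atoms C3, N6, C4 and N8 form a ring of four atoms. The enamine `C=[C:4](C)[NH2:8]` has the amino nitrogen N8 on C4, and in `CO[N:6]=[CH2:3]` the methylene end C3 is doubly bonded to N6, which bears the methoxy group.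

Barriers from the minimum at the reactant end of the path, in electronic energy, in the gas phase, on geometries optimised at B3LYP-D3(BJ)/def2-SVP. From M06-2X/def2-TZVP to ωB97M-V/def2-TZVP this step's barrier goes from 68.4 kcal/mol to 66.9 kcal/mol: by -1.5 kcal/mol. That move has a median of -1.2 kcal/mol in its class (162 steps computed alike) and runs from -1.9 kcal/mol to -0.5 kcal/mol in eight of ten: this step lies inside that span. Take the barrier at M06-2X/def2-TZVP of a next step computed alike and add the median of its class; the barrier at ωB97M-V/def2-TZVP should lie within 0.7 kcal/mol of that: of the steps counted, eight of ten or more bear that out. Taken as it is, this step's barrier at M06-2X/def2-TZVP misses the one at ωB97M-V/def2-TZVP by 1.5 kcal/mol; the class's median added gives a sum of 67.2 kcal/mol, 0.3 kcal/mol away: within the allowance. This step is itself among the 162 steps counted.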